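Let us look at what is on the board. We have the diene `Br[C:3]([CH:8]=[CH2:4])=[CH2:7]` and the aldehyde `c1coc([CH:9]=[O:5])n1`. On the diene, bromine sits on C3, the carbon between C8 and the methylene end C7. The far end of the chain, C4, is a methylene too, and C8 carries a single hydrogen. On the aldehyde, C9 carries O5 as its double-bonded partner, one hydrogen and the oxazole ring, attached through the ring carbon that stands between nitrogen and oxygen.

The whole change, drawn for one path, is `Br[C:3]([CH:8]=[CH2:4])=[CH2:7].c1coc([CH:9]=[O:5])n1>>Br[C:3]1=[CH:8][CH2:4][O:5][C@H:9](c2ncco2)[CH2:7]1`. Two bonds form, and a six-membered ring with one oxygen in it closes. C9-O5 drops to a single bond, C3-C8 rises to a double bond, C7-C3 drops to a single bond, and C8-C4 drops to a single bond.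

Where is the fork? On the meta paths, C7-C9 forms and C4-O5 forms, giving `Br[C:3]1=[CH:8][CH2:4][O:5][C@H:9](c2ncco2)[CH2:7]1` on the exo meta path and `Br[C:3]1=[CH:8][CH2:4][O:5][C@@H:9](c2ncco2)[CH2:7]1` on the endo meta path. These products are mirror images, and since the reactants are achiral, each meta path gives both. On the para paths the partners swap: C4-C9 forms and C7-O5 forms, and both the endo para path and the exo para path end in `BrC1=CC[C@@H](c2ncco2)OC1`. Each of the two pairings comes as an exo path and an endo path, four paths in all.

What would one expect from these structures alone? The forecaster reasoned that the lone pairs of bromine would push density onto C7. The forecaster argued that C9 would be the electron-poor end of the aldehyde, and that C7-C9 would want to form most strongly. The forecaster expected that the para paths would lie clearly above the meta paths, with O5 set on C7 against that polarisation. The forecaster reasoned that the oxazole ring would gain contact with the diene on an endo path at small cost. The forecaster judged that endo would come in below exo in each pair, and that this margin would be smaller than the gap between meta and para.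

The convention first: unless something else is named, an energy here is an electronic energy at ωB97M-V/def2-TZVP on geometries from B3LYP-D3(BJ)/def2-SVP in the gas phase and a barrier is counted from the separated molecules. Now the four barriers. The blind forecast that the barriers would rise in the order the endo meta path, the exo meta path, the endo para path and the exo para path holds as far as the calculation tells them apart: in rising order of the barrier in electronic energy above the separated molecules at ωB97M-V/def2-TZVP//B3LYP-D3(BJ)/def2-SVP in the gas phase: the endo meta path, 21.7 kcal/mol; the endo para path, 23.6 kcal/mol, and the exo meta path, 23.6 kcal/mol, about the same; the exo para path, 25.5 kcal/mol.

We turn to the transition states themselves, where the reacting atoms form a ring of six atoms on every path. Charges are IAO charges and bond orders are Wiberg bond orders in the IAO basis, at B3LYP-D3(BJ)/def2-SVP. The transition state is central in all four paths.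

How far have the new bonds come on the meta pair? On average the two forming bonds stand at 41% of their change in bond order at the transition state of the exo meta path, and the same structure shows a synchronicity of 0.97 at the transition state of the exo meta path. At the transition state of the exo meta path, C4-O5 and C7-C9 are about equally far along. On average the two forming bonds stand at 42% of their change in bond order at the transition state of the endo meta path, alongside a synchronicity of 0.93 at the transition state of the endo meta path.

Now the para pair. On average the two forming bonds stand at 43% of their change in bond order at the transition state of the endo para path, alongside a synchronicity of 0.99 at the transition state of the endo para path. At the transition state of the endo para path, C4-C9 and C7-O5 are about equally far along. On average the two forming bonds stand at 42% of their change in bond order at the transition state of the exo para path, and we note a synchronicity of 0.89 at the transition state of the exo para path.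

Let us set the two endo paths side by side. They differ in which end of the diene bonds to C9. The endo meta path is favoured over the endo para path, of the paths computed, and the barrier in electronic energy above the separated molecules at ωB97M-V/def2-TZVP//B3LYP-D3(BJ)/def2-SVP in the gas phase of the endo para path lies 1.9 kcal/mol above that of the endo meta path. Within the meta pair, the barrier in electronic energy above the separated molecules at ωB97M-V/def2-TZVP//B3LYP-D3(BJ)/def2-SVP in the gas phase of the endo meta path lies 1.9 kcal/mol below that of the exo meta path. Across the series, the barrier in electronic energy above the separated molecules at ωB97M-V/def2-TZVP//B3LYP-D3(BJ)/def2-SVP in the gas phase of the exo para path lies 3.8 kcal/mol above that of the endo meta path.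

What of the products? In rising order of the reaction energy in electronic energy between the separate, relaxed molecules of the two sides at ωB97M-V/def2-TZVP//B3LYP-D3(BJ)/def2-SVP in the gas phase: the exo meta path, -29.3 kcal/mol, and the endo meta path, -29.2 kcal/mol, and the endo para path, -29.2 kcal/mol, and the exo para path, -29.2 kcal/mol, about the same. The small gap between the mirror-image meta products can only come from the conformers computed.

Now the charges at the transition states. The carbon that bonds to C9 is C7 on the meta paths and C4 on the para paths. We write up -0.31 e on C7 at the transition state of the exo meta path, -0.11 e on C4 and 0.13 e on C9. Beside these go -0.29 e on C7 at the transition state of the endo meta path, -0.12 e on C4 and 0.14 e on C9. Then come -0.28 e on C4 at the transition state of the endo para path, -0.13 e on C7 and 0.13 e on C9. The board also takes -0.30 e on C4 at the transition state of the exo para path, -0.11 e on C7 and 0.12 e on C9. For the oxygen, in rising order of the charge on O5 at the transition state: the endo meta path, -0.43 e, and the endo para path, -0.42 e, about the same; the exo meta path, -0.39 e, and the exo para path, -0.38 e, about the same.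

Does the barrier go along with the charge on O5 at the transition state?

Among the four paths, in every pair that differs in both, the lower barrier in electronic energy above the separated molecules at ωB97M-V/def2-TZVP//B3LYP-D3(BJ)/def2-SVP in the gas phase goes with the more negative charge on O5 at the transition state; in two further pairs the barrier differs though that charge does not.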